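Start with the reacting atoms in `[H]/N=[C:3](\C)[CH:9](O)[C:7](C)=[O:4]>>[H]/N=[C:3](\C)[O:4]/[C:7](C)=[CH:9]/O`: C3 bears a methyl group and a double bond to a nitrogen with one hydrogen, C9 bears a hydroxyl group and one hydrogen, and C7 bears a methyl group and a double bond to O4. Sorted by what happens to the bonds, this step stands with steps that start from one molecule, from two public data sets, recomputed at one level, in which likewise a carbon-oxygen bond forms, a carbon-carbon bond breaks, a carbon-carbon single bond becomes a double bond and a carbon-oxygen double bond becomes a single bond. The sorting looks at the changing bonds and at which of them share an atom, at nothing beyond in the molecule; the members hold up to 10 non-hydrogen atoms.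

The reactant is one open-chain molecule: the imine carbon C3 and the ketone carbon C7 are joined through the alcohol carbon C9, the middle atom of the carbon chain. O4 has C7 as its only bonding partner, and C3 has no bond to any oxygen. In the step, C3-C9 breaks and C3-O4 forms. C7-O4 drops to a single bond, and C7-C9 rises to a double bond. At the saddle point C3, C9, C7 and O4 form a ring of four atoms. The product is again an open chain, now with an oxygen bridge: O4 bears two carbons, C3 and C7. C3 has oxygen as its new neighbour in place of carbon, and the new double bond makes C9 an enol carbon that bears the hydroxyl group.

Both barriers count from the minimum at the reactant end of the path, at B3LYP-D3(BJ)/def2-SVP, with geometries and harmonic frequencies of that level, as an ideal gas at 298.15 K and 1 atm; in this class one molecule passes through the saddle point. From electronic to Gibbs free energy a barrier adds three changes: zero-point energy, thermal enthalpy, and entropy times minus the temperature. This step's barrier is 81.4 kcal/mol in electronic energy and 79.3 kcal/mol in free energy: a correction of -2.1 kcal/mol. Counted over 244 of the class's steps, the correction has a median of -1.8 kcal/mol; the middle four fifths reach from -3.2 kcal/mol to -0.4 kcal/mol; the step told here lies inside that range. With 1.8 kcal/mol taken off, the electronic barrier met the barrier in free energy within 1.4 kcal/mol in at least four of five counted steps; the same serves for a further step of the class. Here: 81.4 kcal/mol less 1.8 kcal/mol leaves 79.6 kcal/mol, against 79.3 kcal/mol computed: 0.3 kcal/mol apart, inside the margin.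

How often such an estimate holds was counted on some computed cases of the class; for further cases it may hold less often.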